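Start with what the drawing alone can vouch for: `N#CC[C:9](CC#N)=[S+:6][O-:4].C[C:8]#[C:5]C(F)F>>C[C:8]1=[C:5](C(F)F)[O:4][S:6][C:9]1(CC#N)CC#N`. C9 carries two cyanomethyl groups and a double bond to S6, and S6 bears O4. On the alkyne, C8 carries a methyl group and C5 a difluoromethyl group. The step drawn here, read from left to right, is a 1,3-dipolar cycloaddition of a sulfine (a thiocarbonyl oxide) to an alkyne. Which bonds have to change? C9-C8 and O4-C5 form, closing a five-membered ring of O4, S6, C9, C8 and C5. C9-S6 drops to a single bond, and C8-C5 drops to a double bond.

What could be anticipated from this much? The forecaster reasoned that the cyano groups would pull density away from the sulfine, and that the difluoromethyl group would leave the alkyne electron-poor too. It reasoned that neither partner would be strongly nucleophilic. It expected no strong donor-acceptor push, and it expected the bending of the linear alkyne to cost distortion energy. The forecaster concluded that these features should push the barrier up. For the whole step, the forecaster reasoned that two pi bonds would be traded for two new bonds, one carbon-carbon and one carbon-oxygen. It expected that exchange to run clearly downhill, and it expected the weak oxygen-sulfur bond left in the product to give back part of the gain.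

Before any figure can count, one has to ask what kind of energy it is and where the count begins. Unless something else is named, an energy here is an electronic energy at ωB97M-V/def2-TZVP on geometries from B3LYP-D3(BJ)/def2-SVP in the gas phase, and a barrier is counted from the complex of the two partners. How high, then, is the saddle point? The calculation finds a 29.8 kcal/mol barrier in electronic energy above the complex of the two partners at ωB97M-V/def2-TZVP//B3LYP-D3(BJ)/def2-SVP in the gas phase. The blind forecast of 24.0 kcal/mol for the barrier in electronic energy above the complex of the two partners at ωB97M-V/def2-TZVP//B3LYP-D3(BJ)/def2-SVP in the gas phase came out 5.8 kcal/mol too low.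

Is that bare figure the one to quote? The zero point has to be asked about next. The step shows a 30.0 kcal/mol barrier in electronic energy with zero-point energy above the complex of the two partners at ωB97M-V/def2-TZVP//B3LYP-D3(BJ)/def2-SVP in the gas phase. Going from electronic energy to electronic energy with zero-point energy at B3LYP-D3(BJ)/def2-SVP in the gas phase moves the barrier, counted from the complex of the two partners, by 0.2 kcal/mol, which counts as about the same. What of the thermal terms? Enthalpy comes next, with a 28.9 kcal/mol barrier in enthalpy above the complex of the two partners at ωB97M-V/def2-TZVP//B3LYP-D3(BJ)/def2-SVP in the gas phase. Going from electronic energy to enthalpy at B3LYP-D3(BJ)/def2-SVP in the gas phase moves the barrier, counted from the complex of the two partners, by 0.9 kcal/mol, which counts as about the same. And free energy? Here the step has a 33.0 kcal/mol barrier in free energy (harmonic, 1 atm) above the complex of the two partners at ωB97M-V/def2-TZVP//B3LYP-D3(BJ)/def2-SVP in the gas phase. Going from electronic energy to free energy (harmonic, 1 atm) at B3LYP-D3(BJ)/def2-SVP in the gas phase raises the barrier, counted from the complex of the two partners, by 3.2 kcal/mol. How much hangs on the treatment of the low modes? The saddle point now comes with a 31.8 kcal/mol barrier in free energy (low modes after Grimme, 1 atm) above the complex of the two partners at ωB97M-V/def2-TZVP//B3LYP-D3(BJ)/def2-SVP in the gas phase. Going from electronic energy to free energy (low modes after Grimme, 1 atm) at B3LYP-D3(BJ)/def2-SVP in the gas phase raises the barrier, counted from the complex of the two partners, by 2.0 kcal/mol.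

One choice remains open. For dissolved species, the standard state is the fixed concentration at which each species is counted, in place of a fixed gas pressure. The harmonic treatment then has a 33.0 kcal/mol barrier in free energy (harmonic, 1 M) above the complex of the two partners at ωB97M-V/def2-TZVP//B3LYP-D3(BJ)/def2-SVP in the gas phase. The low-mode treatment has a 31.8 kcal/mol barrier in free energy (low modes after Grimme, 1 M) above the complex of the two partners at ωB97M-V/def2-TZVP//B3LYP-D3(BJ)/def2-SVP in the gas phase.

Where does the step lead? The path ends with a reaction energy of -44.4 kcal/mol in electronic energy between the minima at the two ends of the path at ωB97M-V/def2-TZVP//B3LYP-D3(BJ)/def2-SVP in the gas phase. The method of the geometries finds a reaction energy of -52.1 kcal/mol in electronic energy between the minima at the two ends of the path at B3LYP-D3(BJ)/def2-SVP in the gas phase. The blind forecast of -34.0 kcal/mol for the reaction energy in electronic energy between the minima at the two ends of the path at ωB97M-V/def2-TZVP//B3LYP-D3(BJ)/def2-SVP in the gas phase came out 10.4 kcal/mol too high.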